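`CN(C)[c:4]1nc[cH:2][n:6][n:1]1.COC(=O)C[C:8]#[CH:7]`

A dimethylamino group sits on C4 of the triazine `CN(C)c1nccnn1`, and a methylene carrying a methyl ester group sits on C8 of the alkyne `C#CCC(=O)OC`. The step as drawn is `CN(C)[c:4]1nc[cH:2][n:6][n:1]1.COC(=O)C[C:8]#[CH:7]>>COC(=O)C[c:8]1[cH:2]cn[c:4](N(C)C)[cH:7]1.[N:6]#[N:1]`. As drawn, from left to right, this step is a Diels-Alder reaction of a triazine or pyridazine with an alkyne in which dinitrogen leaves in the same kinetic step. From the saddle point the path followed at this level leads down to the aromatic ring and dinitrogen; at the bicyclic adduct's geometry, far below the saddle point, it crosses a nearly flat shelf, falling only a little, without stopping at a minimum: on this path cycloaddition and loss of dinitrogen are one step.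

The triazine is a six-membered ring of three carbons and three nitrogens. C4 carries no hydrogen and stands between N1 and the third ring nitrogen, which bears no label. C2 carries a hydrogen and is bonded to N6 and to the unlabelled ring carbon, which carries a hydrogen too. C4 and C2 stand opposite each other in the ring, and the neighbouring pair N1 and N6 lies on one side between them, with no substituent on either nitrogen. In the alkyne, C7 is the terminal carbon and carries a hydrogen.

Two molecules stand on the product side. The pyridine `COC(=O)C[c:8]1[cH:2]cn[c:4](N(C)C)[cH:7]1` is a six-membered ring of five carbons and one nitrogen, and the other molecule is dinitrogen `[N:6]#[N:1]`. C4-C7 and C2-C8 are new on this side, each joining a triazine carbon to an alkyne carbon. C4-N1 and N6-C2 are gone, and these two bonds are what tied the nitrogen pair to the ring. C7-C8, a triple bond in the alkyne, is a ring bond of the pyridine, where C7 lies between C4 and C8. N1 and N6 are the two atoms of dinitrogen, joined by a triple bond.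

One set of geometries, optimised at B3LYP-D3(BJ)/def2-SVP, serves both levels; all energies are electronic energies in the gas phase; each reaction energy is taken between the separate, relaxed molecules of the two sides. This step's reaction energy reads -96.2 kcal/mol at M06-2X/def2-TZVP and -97.9 kcal/mol at ωB97M-V/def2-TZVP: a shift of -1.7 kcal/mol. Within the class, over 296 counted steps, the shift has a median of -1.4 kcal/mol, eight of ten from -1.8 kcal/mol to -0.9 kcal/mol; this step is among those counted and lies inside that span. With a further step of this class in hand, the reaction energy at ωB97M-V/def2-TZVP is estimated as the one at M06-2X/def2-TZVP less 1.4 kcal/mol, allowing 0.5 kcal/mol (how far that span reaches from its median); what the margin covers is the shift's spread among the counted steps, not the error of either level. Worked on this step, -96.2 kcal/mol less 1.4 kcal/mol makes -97.6 kcal/mol; the calculation at ωB97M-V/def2-TZVP has -97.9 kcal/mol, a gap of 0.3 kcal/mol, inside the margin; if the 1.4 kcal/mol is left out, the gap comes to 1.7 kcal/mol.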